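`CC(C)(C)[C:2]1=[CH:8][CH2:1][CH2:5]1>>CC(C)(C)[C:2]([CH:8]=[CH2:1])=[CH2:5]`

`FC(F)(F)[C:2]1=[CH:8][CH2:1][CH2:5]1>>FC(F)(F)[C:2]([CH:8]=[CH2:1])=[CH2:5]`

The pair shown is made of two reactions of a single class: from left to right as drawn, an electrocyclic ring opening of a cyclobutene each time.

The tert-butyl member and the trifluoromethyl member share one skeleton on the left-hand side: a four-membered carbon ring with one double bond and one substituent. In that ring, C2 is double-bonded to C8, C8 is bonded to C1, C1 to C5, and C5 to C2. On the right-hand side of each stands an open chain of four carbons with two double bonds. C1-C5 breaks, and the ring is gone. C1-C8 rises to a double bond and C2-C5 rises to a double bond, while C8-C2 drops to a single bond. The one group that is changed is the substituent on C2: tert-butyl in the tert-butyl member, trifluoromethyl in the trifluoromethyl member. On the left-hand side it sits on C2, a ring atom next to C5, one end of the bond that breaks. On the right-hand side it sits on C2 within the chain, the atom that links the double bond to C5 and the single bond to C8.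

The reaction energies compared are electronic ones, from the single level B3LYP-D3(BJ)/def2-SVP; right-hand side less left-hand side, taken between the reactant and the product, each at its lowest located minimum: that is either member's reaction energy; reactants and products keep their gas-phase structures, and the solvent model is applied to these in a single-point calculation; which member has the lower, that is the more negative, reaction energy is said only for differences above 1.0 kcal/mol.

Taken in the gas phase, the reaction energy is -4.6 kcal/mol in the tert-butyl member's case and -9.3 kcal/mol in the trifluoromethyl member's; the difference comes to 4.7 kcal/mol, and the lower value belongs to the trifluoromethyl member.

The reaction energies in a conductor-like polarizable continuum model of acetonitrile are -5.4 kcal/mol (the tert-butyl member) and -9.7 kcal/mol (the trifluoromethyl member); the difference comes to 4.3 kcal/mol, and the lower value belongs to the trifluoromethyl member.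

The difference, the trifluoromethyl member's reaction energy less the tert-butyl member's, is itself a reaction energy: that of a formal exchange, the trifluoromethyl member's reaction run forwards and the tert-butyl member's run backwards.

The shifts from the gas phase to the conductor-like model of acetonitrile are -0.8 kcal/mol (the tert-butyl member) and -0.4 kcal/mol (the trifluoromethyl member); the difference reads -4.7 kcal/mol in the gas phase and -4.3 kcal/mol in the conductor-like model of acetonitrile and so changes by 0.4 kcal/mol.

In this class, where 177 pairs of 120 reactions are counted, the median sizes are 0.6 kcal/mol for the shift of a reaction energy and 0.3 kcal/mol for the change of a difference; in eight pairs out of ten the change stays at 0.7 kcal/mol or less; a lower member can be named in the gas phase in 114 pairs: in the conductor-like model of acetonitrile the same member is lower in 107, the other in none, and the call is too close in 7; this pair was itself counted.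

If a further pair from the class is to be judged, carry the difference in the gas phase over unchanged; eight times out of ten the difference in the conductor-like model of acetonitrile lies within 0.7 kcal/mol of that; the ranking is kept in 107 of 114 ranked pairs; single reaction energies are shifted at least twice as much, 0.6 kcal/mol against 0.3 kcal/mol in the median; agreement between the two settings is counted; the accuracy of the continuum model is a separate matter.

Carried over unchanged, this pair's difference would be off by 0.4 kcal/mol, within the 0.7 kcal/mol allowed; the trifluoromethyl member stays the lower member, in the gas phase and in the conductor-like model of acetonitrile.

How often such an estimate holds was counted on some computed cases of the class; for further cases it may hold less often.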